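Read as drawn, the one substituent on the reacting atoms of `c1ccc([C:2](/[CH:9]=[CH:6]\[CH:5]=[CH2:3])=[CH2:8])nc1>>c1ccc([C:2]2=[CH:9][CH:6]=[CH:5][CH2:3][CH2:8]2)nc1` is a pyridine ring, attached at C2 through the ring carbon that is bonded to the pyridine nitrogen. The step drawn here, read from left to right, is a 6 pi electrocyclic ring closure. C2 carries that ring and no hydrogen. C8 and C9 are the two neighbours of C2 in the chain, so the substituted carbon stands between a methylene end and a carbon with one hydrogen. C6 and C5 each bear one hydrogen, and C3 is the second methylene end. The pyridine nitrogen stands two bonds from C2 and three from C8 and from C9. No atom of either structure carries a formal charge.

The reactant is an open chain of six carbons, running C8, C2, C9, C6, C5, C3, with double bonds drawn at C2-C8, C6-C9 and C3-C5 and single bonds drawn at C2-C9 and C5-C6. The middle double bond, C6-C9, is drawn cis, with C2 and C5 on the same side of it.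

The account of the step can be kept along this chain. The two methylene ends are joined: C3-C8 forms, and it is the one new bond of the step. No bond breaks in the drawn change. C2-C8 drops to a single bond, C6-C9 drops to a single bond, and C3-C5 drops to a single bond. Of the two bonds drawn single in the reactant, C5-C6 rises to a double bond and C9-C2 rises to a double bond.

The product is a six-membered carbocycle with two double bonds, which are joined to each other through one single bond. In it, C3 and C8 are neighbouring methylene carbons. The pyridine ring stays on C2, which in the product is bonded to C8, to C9 and to that ring. The bonds of the pyridine ring are drawn alike on both sides of the arrow. Where does the saddle point of this closure lie between the open chain and the product?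

How far a bond has come means the share that it has made of its change in Wiberg bond order between the path's two ends; energies are electronic, at B3LYP-D3(BJ)/def2-SVP, in the gas phase, counted from the minimum at the reactant end of the path. 17.9 kcal/mol is the barrier, -28.7 kcal/mol the reaction energy. At the saddle point C3-C8 measures 2.28 Å (bond order 0.41). The forming bond has come 40% of its way at the saddle point; the 174 steps of its class computed alike show a median of 40%, eight of ten between 37% and 41%: this step lies at that median. These steps split at their median reaction energy, -22.7 kcal/mol: the more downhill half has its saddle points at a median of 41%, the other half at 39%: 2 points apart, the more downhill half the further along, but step by step the tie is weak (a correlation of -0.45 between reaction energy and progress; short of -0.50): in this class the two halves do not part clearly; this step is of the more downhill half. Taken class by class, 87 classes computed alike: the classes' saddle points lie at a median of 27% in the third with the most downhill median reaction energies (-107.9 kcal/mol to -31.5 kcal/mol), 39% in the middle third, 51% in the third at the uphill end (-9.5 kcal/mol to +39.7 kcal/mol); this step's class, at -22.7 kcal/mol, belongs to the middle third; for related steps textbooks know this direction, the more downhill the earlier the saddle point, as the Hammond postulate; inside this step's own class, as said, the halves do not show it. Within 3 points of the median of this step's class: there lie eight of ten or more of its steps, and so much a next step of the class has to allow for.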